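Start with the frontier orbitals of the two molecules in `C/[C:6](C(=O)C(F)(F)F)=[S+:8]\[O-:5].C[C:4]#[C:1]Br>>C[C@@:6]1(C(=O)C(F)(F)F)[S:8][O:5][C:1](Br)=[C:4]1C`: where do they lie? Partner A is `C/[C:6](=[S+:8]\[O-:5])C(=O)C(F)(F)F`, which bears O5, C6 and S8, and partner B is `C[C:4]#[C:1]Br`, which bears C1 and C4. Unless the sentence names something else, read every energy as free energy (harmonic, 1 M) at ωB97M-V/def2-TZVP on geometries from B3LYP-D3(BJ)/def2-SVP in the gas phase and every barrier as measured from the separated molecules. On the filled side stand the HOMO of partner A at -7.7 eV at B3LYP-D3(BJ)/def2-SVP and the HOMO of partner B at -6.9 eV at B3LYP-D3(BJ)/def2-SVP. On the empty side stand the LUMO of partner A at -3.8 eV at B3LYP-D3(BJ)/def2-SVP and the LUMO of partner B at 0.3 eV at B3LYP-D3(BJ)/def2-SVP. Which filled orbital lies closer to an empty one across the pair? The gap from the HOMO of partner A to the LUMO of partner B at B3LYP-D3(BJ)/def2-SVP, 8.0 eV, is larger than the gap from the HOMO of partner B to the LUMO of partner A at B3LYP-D3(BJ)/def2-SVP, 3.1 eV. Orbital energies belong to the separate molecules, and the question of which partner gives electrons has to wait for the saddle point.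

The step drawn here, read from left to right, is a 1,3-dipolar cycloaddition of a sulfine (a thiocarbonyl oxide) to an alkyne. This sulfine has two forms, and this step starts from the one with the larger group on carbon across from the oxygen; its barrier and reaction energy count from that form alone.

Now the drawing. In partner A, C6 is doubly bonded to S8, S8 carries a formal positive charge and O5 a formal negative one. C6 also bears a methyl group and a carbonyl group that carries a trifluoromethyl group. In partner B, C1 and C4 are triply bonded, with bromine on C1 and a methyl group on C4. Two bonds form, C6-C4 and O5-C1, and C6, S8, O5, C1 and C4 close into a ring of five atoms. C6-S8 drops to a single bond, and C4-C1 is drawn double in the product. What has to be known next is what the structure looks like at the top of the path.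

How long are the two new contacts there? The optimised structure has 2.24 Å for C6-C4 and 2.14 Å for O5-C1 at the transition state. For comparison, the product end of the path has a C6-C4 distance of 1.53 Å at the product end of the path and an O5-C1 distance of 1.35 Å. A distance is one measure, and bond order is another. Here bond orders are Wiberg bond orders in the IAO basis and charges are IAO charges, at B3LYP-D3(BJ)/def2-SVP. The bond order of C6-C4 at the transition state, 0.33, and that of O5-C1, 0.30, are about the same. What of the two multiple bonds that are giving way? The saddle point holds a C6-S8 bond order of 1.23 at the transition state and a C4-C1 bond order of 2.36.

How much of the whole change does this represent? In the calculation, the two forming bonds have made 31% of their change in bond order on average. Where, then, does this point lie between reactants and product? The saddle point is early. Do the bonds change in a single sweep, or in separate stretches of the path? Along the path the bonds change in one stage.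

Now the open question on electrons: which way has charge moved? Partner B has given up 0.07 e of charge at the transition state, and partner A has taken up 0.07 e of charge at the transition state.

How high is the climb to this point? The calculation gives a barrier that comes to 39.2 kcal/mol in free energy (harmonic, 1 M) above the separated molecules at ωB97M-V/def2-TZVP//B3LYP-D3(BJ)/def2-SVP in the gas phase. What does bending each partner into shape cost, and what does their contact pay back? The 15.7 kcal/mol of electronic energy to distort partner A, the 14.4 kcal/mol of electronic energy to distort partner B and the electronic interaction energy of -13.4 kcal/mol between them add up to the barrier of 16.7 kcal/mol in electronic energy above the separated molecules at B3LYP-D3(BJ)/def2-SVP in the gas phase.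

Where does the step end? The last number to ask for is a reaction energy that comes to -37.6 kcal/mol in free energy (harmonic, 1 M) between the separate, relaxed molecules of the two sides at ωB97M-V/def2-TZVP//B3LYP-D3(BJ)/def2-SVP in the gas phase.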